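A: On seeing the structures, the forecaster thought of a hydroxyl group that changes ends on a three-carbon unit. The reactant is `C=N[CH:7]([OH:2])/[CH:6]=[CH:3]/N` and the product is `C=N/[CH:7]=[CH:6]\[CH:3](N)[OH:2]`.

B: Read the bonds off for me.

A: In the reactant O2 is bonded to C7, in the product to C3. C7-O2 breaks and C3-O2 forms. C3-C6 drops to a single bond, and C7-C6 rises to a double bond. The reacting atoms C7, C6, C3 and O2 make a ring of four atoms at the transition state.

B: What did the forecaster make of that ring?

A: The forecaster reasoned that a saturated group shifting across three carbons could not use the pi orbital at both termini at once. It expected a costly rearrangement for that reason.

B: Did the substituents count for anything in its view?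

A: The forecaster argued that the amino group on C3 would push electron density toward C7 and loosen the bond to oxygen. It thought that this help would stay limited, since charge separation should be expensive without a solvent. The forecaster mistakenly assumed that the group on C7 could not stabilise positive charge there, though the lone pair on that group's nitrogen can do so.

B: And the position of the transition state?

A: The forecaster judged that the product should lie somewhat below the reactant thanks to its conjugated azadiene. The guessed position of the transition state was central. For the lengths, it pictured both carbon-oxygen bonds as partly made and partly broken in the four-membered arrangement. It expected the breaking bond to be stretched, and it expected the forming bond to be the longer of the two.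

B: Now the calculation. Geometry of the four atoms, please.

A: The saddle point shows 2.33 Å for C3-O2 and 2.30 Å for C7-O2 at the transition state.

B: What do bond orders say about the same picture?

A: A word on definitions: the bond orders are of Wiberg's kind, in the IAO basis and the charges are IAO charges, at B3LYP-D3(BJ)/def2-SVP on the data set's geometries. The calculation gives a bond order of 0.26 for C3-O2 at the transition state and a bond order of 0.28 for C7-O2. The carbon skeleton shows a bond order of 1.34 for C3-C6 and a bond order of 1.46 for C7-C6.

B: How far has each oxygen bond changed?

A: On each share: C3-O2 stands at 28% of its change in bond order, and C7-O2 stands at 71% of its change in bond order. On the mean: the two forming and breaking bonds have made 50% of their change in bond order on average.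

B: Where does the charge sit?

A: The calculation gives O2 with a charge of -0.80 e, beside C3 with a charge of 0.11 e and C7 with a charge of 0.10 e.

B: Then the energies. Under what convention?

A: Here energies are given in electronic energy at B3LYP-D3/TZVP in the gas phase, unless something else is named, and a barrier is counted from the reactant as the data set optimised it on its own. Bond orders and charges are ours, at B3LYP-D3(BJ)/def2-SVP on the geometries of the RGD1 data set; the energies are that set's own, at B3LYP-D3/TZVP; the set assigned the saddle point to this reaction with a trained classifier, and it reports no path followed from it at a DFT level.

B: How high is the barrier?

A: The calculation gives a barrier in electronic energy at B3LYP-D3/TZVP in the gas phase (above the reactant as the data set optimised it on its own) that comes to 54.4 kcal/mol.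

B: And the balance between the two sides?

A: The calculation gives a reaction energy of 0.4 kcal/mol in electronic energy at B3LYP-D3/TZVP in the gas phase (between the molecules of the two sides, each as the data set optimised it on its own). For the way back it gives a reverse barrier of 54.0 kcal/mol in electronic energy at B3LYP-D3/TZVP in the gas phase (above the product as the data set optimised it on its own).

B: Go through the verdicts one at a time. The position?

A: On the position: the blind forecast that the transition state would be central holds: the transition state is central.

B: The forming bond?

A: On C3-O2: the blind forecast of 2.15 Å for C3-O2 at the transition state is 0.18 Å shorter than the calculated value.

B: The breaking bond?

A: On C7-O2: the forecast of 2.05 Å for C7-O2 is 0.25 Å shorter than the calculated value.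

B: The barrier?

A: On the barrier: the blind forecast of 40.0 kcal/mol for the barrier in electronic energy at B3LYP-D3/TZVP in the gas phase (above the reactant as the data set optimised it on its own) lies 14.4 kcal/mol under the calculated value.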